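Start with the two alkenes as you would draw them, `C[C:1](C)=[CH:3]c1ccco1` and `C[C:1](C)=[CH:3]C=O`. In both, C1 carries two methyl groups. C3 carries one hydrogen and one further group: a 2-furyl ring in the first alkene, a formyl group in the second. Both meet the same partner, `FC(F)[C:7]#[N+:6][S-:4]`, a chain of C7, N6 and S4 with a difluoromethyl group on C7.

Which bonds have to change? Two bonds form, C7-C1 and S4-C3. As drawn, C1-C3 drops to a single bond and C7-N6 goes from triple to double. The product of the furyl case is a five-membered ring, `C[C:1]1(C)[C:7](C(F)F)=[N:6][S:4][C@H:3]1c1ccco1`. So the group that varies stands on C3, an atom that gains a bond.

What would a forecaster make of this, with only the structures in hand? The forecaster reasoned that the sulfur end would stay the donor and that the alkene's power to accept electron density would govern the reaction. It expected the formyl group to lower the alkene's empty orbital and to spread negative charge from C3 onto its oxygen. The forecaster thought the 2-furyl group would raise that orbital and help such a charge only weakly. The forecaster concluded that the formyl member would have the lower barrier, and it guessed a figure for the gap.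

The level is ωB97M-V/def2-TZVP//B3LYP-D3(BJ)/def2-SVP in the gas phase and the energies are given in electronic energy, unless something else is named; a barrier is counted from the separated molecules. On the order of the two barriers, the blind forecast that the formyl member would have the lower barrier holds: the barrier in electronic energy above the separated molecules at ωB97M-V/def2-TZVP//B3LYP-D3(BJ)/def2-SVP in the gas phase for the 2-furyl member, 9.4 kcal/mol, is higher than that for the formyl member, 7.7 kcal/mol. The blind forecast of 3.0 kcal/mol for the gap by which the formyl member would lie below the other, both barriers taken in electronic energy above the separated molecules at ωB97M-V/def2-TZVP//B3LYP-D3(BJ)/def2-SVP in the gas phase, came out 1.3 kcal/mol too large, which counts as a hit. Going from the formyl member to the 2-furyl member, the barrier in electronic energy above the separated molecules at ωB97M-V/def2-TZVP//B3LYP-D3(BJ)/def2-SVP in the gas phase of the 2-furyl member lies 1.7 kcal/mol above that of the formyl member.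

Now open up the two transition states. The charges are IAO charges and the bond orders are of Wiberg's kind, in the IAO basis, at B3LYP-D3(BJ)/def2-SVP. The transition state is early in both members.

Begin at the atom that carries the group. What charge does C3 bear? The charge on C3 at the transition state of the 2-furyl member, -0.14 e, is more positive than that at the transition state of the formyl member, -0.20 e. At C1, the other alkene carbon, the charge on C1 at the transition state of the 2-furyl member, 0.03 e, is more negative than that at the transition state of the formyl member, 0.06 e. For the forming bonds and C7, the two members are about the same in the mean share of their change in bond order that the two forming bonds have made and the charge on C7, all at the transition state.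

How evenly do the bonds change? The synchronicity at the transition state of the formyl member, 0.81, is larger than that at the transition state of the 2-furyl member, 0.72. And where does the step end? The reaction energy in electronic energy between the separate, relaxed molecules of the two sides at ωB97M-V/def2-TZVP//B3LYP-D3(BJ)/def2-SVP in the gas phase for the formyl member, -56.6 kcal/mol, is higher than that for the 2-furyl member, -57.8 kcal/mol. Weigh a second pair of barriers beside the first: the barrier in electronic energy above the separated molecules at B3LYP-D3(BJ)/def2-SVP in the gas phase for the formyl member, 2.2 kcal/mol, and that for the 2-furyl member, 1.4 kcal/mol, are about the same.

One reacting atom remains, the sulfur end of the partner. The charge on S4 at the transition state of the formyl member, 0.12 e, is more positive than that at the transition state of the 2-furyl member, 0.00 e.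

Does the charge on S4 go along with the barrier in this pair?

In this pair the lower barrier in electronic energy above the separated molecules at ωB97M-V/def2-TZVP//B3LYP-D3(BJ)/def2-SVP in the gas phase goes with the more positive charge on S4 at the transition state.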